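The frontier orbital energies of the two reacting molecules are the entry to the step `N#CC[C:5](CC#N)=[N+:9]([O-])[O-].COC(=O)[CH:7]=[O:3]>>COC(=O)[C@@H:7]([C:5](CC#N)(CC#N)[N+:9](=O)[O-])[O-:3]`. The step drawn here, read from left to right, is an addition of a nitronate to an aldehyde, the carbon-carbon step of the Henry reaction. Partner A is `N#CC[C:5](CC#N)=[N+:9]([O-])[O-]`, which bears C5 and N9, and partner B is `COC(=O)[CH:7]=[O:3]`, which bears O3 and C7. Which of them supplies the electrons? The calculation places the HOMO of partner A at -5.7 eV at B3LYP-D3(BJ)/ma-def2-SVP (with p functions on hydrogen) and the LUMO of partner B at -2.9 eV at B3LYP-D3(BJ)/ma-def2-SVP (with p functions on hydrogen). For the opposite pairing, the orbitals are the HOMO of partner B at -7.9 eV at B3LYP-D3(BJ)/ma-def2-SVP (with p functions on hydrogen) and the LUMO of partner A at -0.5 eV at B3LYP-D3(BJ)/ma-def2-SVP (with p functions on hydrogen). The gap from the HOMO of partner A to the LUMO of partner B at B3LYP-D3(BJ)/ma-def2-SVP (with p functions on hydrogen), 2.8 eV, is smaller than the gap from the HOMO of partner B to the LUMO of partner A at B3LYP-D3(BJ)/ma-def2-SVP (with p functions on hydrogen), 7.4 eV.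

The drawn structures show what has to change. C5 carries two cyanomethyl groups and is double-bonded to N9, which also bears two oxygens; C7 carries the ester group and one hydrogen and is double-bonded to O3. One new bond, C5-C7, forms, and no bond breaks. C5-N9 drops to a single bond, C7-O3 drops to a single bond, and the bond from N9 to one of its oxygens rises to a double bond. In the product, O3 bears a formal negative charge.

How far have these changes come at the transition state? The charges are IAO charges and the bond orders are of Wiberg's kind, in the IAO basis, at B3LYP-D3(BJ)/ma-def2-SVP (with p functions on hydrogen). The saddle point has C5-C7 at 1.96 Å at the transition state, with C5-C7 with a bond order of 0.50. For the two bonds drawn double, the optimised structure shows C5-N9 with a bond order of 1.05 and C7-O3 with a bond order of 1.45. Where between the two ends of the path does it lie? C5-C7 has made 60% of its change in bond order. The transition state is central. The path closes with C5-C7 at 1.69 Å at the product end of the path.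

How much charge has crossed between the partners at the saddle point? Partner A has given up 0.50 e of charge at the transition state, and partner B has taken up 0.50 e of charge at the transition state. On the two carbons being joined, the reactant end of the path has -0.06 e on C5 at the reactant end of the path and 0.21 e on C7. The same atoms then carry 0.00 e on C5 at the transition state and 0.15 e on C7.

What follows is enthalpy at B3LYP-D3(BJ)/def2-TZVP on geometries from B3LYP-D3(BJ)/ma-def2-SVP (with p functions on hydrogen) in a conductor-like polarizable continuum model of dimethyl sulfoxide, with each barrier counted from the separated molecules, wherever nothing else is named; the geometries were optimised in that medium too. What does it cost to bend each partner into its shape at the transition state? The electronic distortion energy of partner A at B3LYP-D3(BJ)/ma-def2-SVP (with p functions on hydrogen) in a conductor-like polarizable continuum model of dimethyl sulfoxide, 8.2 kcal/mol, is smaller than that of partner B, 12.7 kcal/mol. Against this stands an electronic interaction energy of -27.9 kcal/mol between the two distorted partners at the transition state at B3LYP-D3(BJ)/ma-def2-SVP (with p functions on hydrogen) in a conductor-like polarizable continuum model of dimethyl sulfoxide.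

How high is the step? The climb comes out as a barrier of 2.2 kcal/mol at B3LYP-D3(BJ)/def2-TZVP//B3LYP-D3(BJ)/ma-def2-SVP (with p functions on hydrogen) in a conductor-like polarizable continuum model of dimethyl sulfoxide, in enthalpy, above the complex of the two partners. The same saddle point carries a barrier of -4.5 kcal/mol at B3LYP-D3(BJ)/def2-TZVP//B3LYP-D3(BJ)/ma-def2-SVP (with p functions on hydrogen) in a conductor-like polarizable continuum model of dimethyl sulfoxide, in enthalpy, above the separated molecules. The minus sign means that the saddle point lies below the separated molecules, which first bind to a complex 6.7 kcal/mol below them. Where does the step end? The calculation arrives at a reaction energy of -4.8 kcal/mol at B3LYP-D3(BJ)/def2-TZVP//B3LYP-D3(BJ)/ma-def2-SVP (with p functions on hydrogen) in a conductor-like polarizable continuum model of dimethyl sulfoxide, in enthalpy, between the separate, relaxed molecules of the two sides.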